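Which bonds have to be made here, and which broken? Read them off this step: `CC[C:1]#[N+:2][CH2-:3].N#CC[N:8]=[CH2:4]>>CC[C:1]1=[N:2][CH2:3][N:8](CC#N)[CH2:4]1`. The step drawn here, read from left to right, is a 1,3-dipolar cycloaddition of a nitrile ylide to an imine.

Two bonds have to be made, C1-C4 and C3-N8, and neither exists on the left. Which end goes to which? C1, the carbon that carries the triple bond, takes C4, the carbon end of the imine, and C3 takes N8, the nitrogen end. What has to be broken? No pair of atoms loses its bond altogether, but C4-N8 drops to a single bond.

Now look at the two molecules on the left. The nitrile ylide `[CH2-:3][N+:2]#[C:1]CC` has its triple bond between C1 and N2, with a formal plus charge on N2 and a formal minus charge on C3. An ethyl group sits on C1, and C3 is a methylene end. The imine `[CH2:4]=[N:8]CC#N` has a cyanomethyl group on N8, and C4 is a methylene end too.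

And the right side? You have one molecule, `CC[C:1]1=[N:2][CH2:3][N:8](CC#N)[CH2:4]1`, with a five-membered ring and no formal charges. Where the triple bond stood, you now find a double bond from C1 to N2. N8 has become an amine nitrogen with three single bonds.

In this class two molecules become one; for both reaction energies the reactant side's energy is taken off the product side's: a difference between the separate, relaxed molecules of the two sides; geometries, harmonic frequencies and energies are all computed at B3LYP-D3(BJ)/def2-SVP in the gas phase; 298.15 K, every species an ideal gas at 1 atm. In electronic energy the reaction energy is -66.5 kcal/mol, in free energy -47.5 kcal/mol: this step's correction comes to +19.0 kcal/mol. Two molecules end as one, so free motion has turned into vibration: the entropy term alone comes to +14.7 kcal/mol; zero-point energy and thermal enthalpy make up the other +4.3 kcal/mol of the correction. Across all classes, over 22,021 computed steps in which two molecules become one (none larger than 28 non-hydrogen atoms), the middle one of the corrections is +18.1 kcal/mol; four in five stay between +16.1 kcal/mol and +19.7 kcal/mol; for a step whose class is not counted, that gives: electronic reaction energy plus 18.1 kcal/mol, margin 2.0 kcal/mol. That margin comes from the classes counted, most of them cycloadditions, and does not hold for every class: many steps that join two molecules add only about 15 kcal/mol. In this one class 45 steps are counted: median correction +19.3 kcal/mol, four fifths of them between +18.7 kcal/mol and +20.1 kcal/mol; the step told here stands inside that range. The finer rule puts the reaction energy in free energy of a further step of the class at its electronic reaction energy plus 19.3 kcal/mol, margin 0.8 kcal/mol, as far as that range reaches from the median; the margins told here describe the correction's spread, not the reaction energy's accuracy. Worked on this step, the rule by the count of molecules gives -48.4 kcal/mol; computed: -47.5 kcal/mol; 0.9 kcal/mol apart, inside the count's margin of 2.0 kcal/mol. The class's rule, worked likewise: -66.5 kcal/mol plus 19.3 kcal/mol gives -47.2 kcal/mol, 0.3 kcal/mol from the computed -47.5 kcal/mol, inside the class's margin of 0.8 kcal/mol; of the two the class's rule lands nearer.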